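How well can the transition state of this step be judged from the structures alone?

Start with what the forecaster could see: the structures, the bonds that change, the level and the medium. It saw no number of the calculation, so everything it said had to come from the drawing. Here is that drawing: `CC(=O)O[C:4]([CH:8]=[CH2:7])=[CH2:6].CO/[CH:2]=[CH:3]/C#N>>CO[C@H:2]1[CH2:6][C:4](OC(C)=O)=[CH:8][CH2:7][C@@H:3]1C#N`. As drawn, from left to right, this step is a Diels-Alder reaction. Partner A is `[CH2:7]=[CH:8][C:4](=[CH2:6])OC(C)=O`, which bears C4, C6, C7 and C8, and partner B is `CO/[CH:2]=[CH:3]/C#N`, which bears C2 and C3.

Now read the structures slowly. C4 carries the ester group, C2 the methoxy group and C3 the cyano group. Two bonds form, C7-C3 and C6-C2, so a ring of six atoms closes. Within that ring, C3-C2 drops to a single bond, as do C4-C6 and C7-C8, while C8-C4 rises to a double bond.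

From here the forecaster had to reason about electrons. The forecaster reasoned that the ester oxygen on C4 would enlarge the coefficient on C6 and make C6 the more nucleophilic end. It reasoned that the cyano group would make the remote carbon C2 the more electrophilic site. The forecaster expected C6-C2 to be the shorter forming bond at the transition state, and it expected C7-C3 to be the longer one. The forecaster reasoned that the methoxy group on C2 would partly cancel the cyano group and leave partner B only modestly activated. It judged the barrier from that reading. The forecaster expected a central transition state overall.

Let us now take the calculation one question at a time, beginning with geometry. The saddle point here is the exo one, and its reacting atoms form a ring of six. The optimised structure has a C7-C3 distance of 2.25 Å at the transition state. The forecast of 2.42 Å for C7-C3 turned out 0.17 Å too long. Turning to the other new bond, the same structure has a C6-C2 distance of 2.20 Å. The forecast of 2.15 Å for C6-C2 turned out 0.05 Å too short, which counts as a hit. For scale, the path ends with a C7-C3 distance of 1.55 Å at the product end of the path and a C6-C2 distance of 1.55 Å.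

How far have the bonds come at that point? By bond order is meant the Wiberg bond order in the IAO basis, by charge the IAO charge. The two new bonds show a C7-C3 bond order of 0.36 at the transition state and a C6-C2 bond order of 0.38. Inside partner A we find a C8-C4 bond order of 1.34, a C7-C8 bond order of 1.51 and a C4-C6 bond order of 1.42. Inside partner B there is a C3-C2 bond order of 1.33. C7-C3 has covered 37% of the way to its product bond order, and C6-C2 has covered 39% of the way to its product bond order. The two forming bonds have made 38% of their change in bond order on average. The calculation also assigns a synchronicity of 0.96 at the transition state. The path has a single stage. The blind forecast that the transition state would be central does not hold: the saddle point is early.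

What about the electrons themselves? In the separate molecules, the calculation places the HOMO of partner A at -6.5 eV at B3LYP-D3(BJ)/def2-SVP and the LUMO of partner B at -1.1 eV at B3LYP-D3(BJ)/def2-SVP. That pairing spans a gap of 5.5 eV from the HOMO of partner A to the LUMO of partner B at B3LYP-D3(BJ)/def2-SVP. The opposite pairing spans a gap of 5.7 eV from the HOMO of partner B to the LUMO of partner A at B3LYP-D3(BJ)/def2-SVP. At the saddle point, partner A has given up 0.03 e of charge at the transition state, and partner B has taken up 0.03 e of charge at the transition state.

That leaves the energies, so we need to fix what they mean. Unless something else is named, barriers are counted from the separated molecules and given in electronic energy, in the gas phase, at B3LYP-D3(BJ)/def2-SVP. Bending partner A into its final shape at the saddle point costs 21.4 kcal/mol of electronic energy to distort partner A into its transition-state shape at B3LYP-D3(BJ)/def2-SVP in the gas phase. Partner B needs 15.3 kcal/mol of electronic energy to distort partner B into its transition-state shape at B3LYP-D3(BJ)/def2-SVP in the gas phase. Against these stands an electronic interaction energy of -20.8 kcal/mol between the two distorted partners at the transition state at B3LYP-D3(BJ)/def2-SVP in the gas phase. Looking past the saddle point to the whole step, we arrive at a -39.2 kcal/mol reaction energy between the separate, relaxed molecules of the two sides, in electronic energy at B3LYP-D3(BJ)/def2-SVP in the gas phase.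

Now the barrier, taken on one set of structures with several methods. One recalculation lands on a 22.1 kcal/mol barrier above the separated molecules, in electronic energy at ωB97M-V/def2-TZVP//B3LYP-D3(BJ)/def2-SVP in the gas phase. A second lands on a 20.2 kcal/mol barrier above the separated molecules, in electronic energy at ωB97X-D/def2-SVP//B3LYP-D3(BJ)/def2-SVP in the gas phase. A third lands on a 16.6 kcal/mol barrier above the separated molecules, in electronic energy at PBE0-D3(BJ)/def2-TZVP//B3LYP-D3(BJ)/def2-SVP in the gas phase. Last comes a 16.0 kcal/mol barrier above the separated molecules, in electronic energy at B3LYP-D3(BJ)/def2-SVP in the gas phase. The blind forecast of 19.0 kcal/mol for the barrier in electronic energy above the separated molecules at B3LYP-D3(BJ)/def2-SVP in the gas phase turned out 3.0 kcal/mol too high.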